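`CC[C@@:7]1(C2CC2)[CH2:3][C:6](=O)[O:8]1>>CC[C:7](C1CC1)=[CH2:3].O=[C:6]=[O:8]`

`CC[C@@:7]1(c2ccc(Cl)cc2)[CH2:3][C:6](=O)[O:8]1>>CC[C:7](c1ccc(Cl)cc1)=[CH2:3].O=[C:6]=[O:8]`

The two reactions drawn here belong to one class: read from left to right, each is a loss of carbon dioxide from a beta-lactone ([2+2] cycloreversion to an alkene).

Same in the cyclopropyl member and the 4-chlorophenyl member: the ring core and the bond changes in it. Each reactant is a beta-lactone, a four-membered ring of three carbons and one oxygen, with a carbonyl group as part of the ring. Going round it: C7 is bonded to the methylene carbon C3, C3 to the carbonyl carbon C6, C6 to the ring oxygen O8, and O8 back to C7. C7 is a quaternary carbon and carries an ethyl group in both molecules. Two bonds break, C3-C6 and C7-O8. C3-C7 rises to a double bond, and so does O8-C6. The one difference is the remaining group on C7: a cyclopropyl ring in the cyclopropyl member, a benzene ring with chlorine para to C7 in the 4-chlorophenyl member. That group sits directly on a reacting atom, C7, which loses its bond to O8. The products are carbon dioxide, made up of C6, O8 and the carbonyl oxygen, and an alkene with a methylene end at C3 and, at C7, the ethyl group and the varied group.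

Which barrier is the lower is said only for gaps over 1.0 kcal/mol; every barrier below is an electronic energy in the gas phase; a barrier means, for both members, the height above the reactant at its lowest located minimum; one set of geometries, from B3LYP-D3(BJ)/def2-SVP, serves both levels.

At M06-2X/def2-TZVP the barrier is 35.7 kcal/mol for the cyclopropyl member and 38.4 kcal/mol for the 4-chlorophenyl member, a gap of 2.7 kcal/mol with the cyclopropyl member as the lower.

The barriers at ωB97M-V/def2-TZVP are 35.6 kcal/mol for the cyclopropyl member and 38.5 kcal/mol for the 4-chlorophenyl member; the cyclopropyl member's is the lower by 2.9 kcal/mol.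

Between M06-2X/def2-TZVP and ωB97M-V/def2-TZVP the two barriers move by -0.1 kcal/mol (the cyclopropyl member) and +0.1 kcal/mol (the 4-chlorophenyl member); the gap, the 4-chlorophenyl member's barrier less the cyclopropyl member's, goes from +2.7 kcal/mol to +2.9 kcal/mol: a move of 0.2 kcal/mol.

With 196 pairs of 106 reactions of this class counted, a gap moves by 0.3 kcal/mol in the median where a barrier moves by 0.6 kcal/mol (sizes alone), and by 0.5 kcal/mol or less in eight pairs of ten; of the 145 pairs whose gap is called at M06-2X/def2-TZVP, the order at ωB97M-V/def2-TZVP is the same in 139, the reverse in none and too close to call in 6; this pair is one of those counted.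

With a further pair of the class in view, take the gap at M06-2X/def2-TZVP as the estimate of the gap at ωB97M-V/def2-TZVP, usually to within 0.5 kcal/mol; the barriers themselves move at least twice as far: 0.6 kcal/mol in the median against 0.3 kcal/mol; none of these numbers says how accurate either level is.

The gap of this pair moves by 0.2 kcal/mol, which lies within the 0.5 kcal/mol that covers eight cases of ten; the cyclopropyl member has the lower barrier at M06-2X/def2-TZVP and at ωB97M-V/def2-TZVP alike: the order holds.

How often such an estimate holds was counted on some computed cases of the class; for further cases it may hold less often.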